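In `COC(=O)[C:7](C#N)=[N+:3]=[N-:8]` the carbon C7 carries a methyl ester group and a cyano group beside the diazo nitrogens N3 and N8. In `N#CC[CH:9]=[CH2:1]` the double bond C9-C1 has a cyanomethyl group on C9 and a free methylene end at C1. In the product `COC(=O)[C@:7]1(C#N)[N:3]=[N:8][CH2:1][C@@H:9]1CC#N` C7-C9 forms and N8-C1 forms, so a ring closes, and C9-C1 and C7-N3 each drop to a single bond.

The forecaster reasoned that the two groups on C7 should leave the diazo unit poor in electrons, and that its empty orbital would carry the interaction with the filled orbital of the alkene. The alkene was expected to act much like a plain terminal one. The forecaster thought that joining the two substituted carbons would add to the cost of the approach. For the reaction energy the forecaster argued that the exchange of pi bonds for sigma bonds should release energy, but that the lost conjugation at C7 and its new quaternary centre would take back a part.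

For the energies, barriers are counted from the separated molecules; unless something else is named they are given in electronic energy, in the gas phase, at ωB97M-V/def2-TZVP//B3LYP-D3(BJ)/def2-SVP. The saddle point, where the reacting atoms form a ring of five, lies at a 20.4 kcal/mol barrier in electronic energy above the separated molecules at ωB97M-V/def2-TZVP//B3LYP-D3(BJ)/def2-SVP in the gas phase. Concerning this height, the blind forecast of 22.0 kcal/mol for the barrier in electronic energy above the separated molecules at ωB97M-V/def2-TZVP//B3LYP-D3(BJ)/def2-SVP in the gas phase came out 1.6 kcal/mol too high, which counts as a hit. The two sides of the reaction are separated by a reaction energy in electronic energy between the separate, relaxed molecules of the two sides at ωB97M-V/def2-TZVP//B3LYP-D3(BJ)/def2-SVP in the gas phase that comes to -27.1 kcal/mol. The blind forecast of -26.0 kcal/mol for the reaction energy in electronic energy between the separate, relaxed molecules of the two sides at ωB97M-V/def2-TZVP//B3LYP-D3(BJ)/def2-SVP in the gas phase came out 1.1 kcal/mol too high, which counts as a hit.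

The same saddle point can be quoted in other kinds of energy. As a start, going from electronic energy to electronic energy with zero-point energy at B3LYP-D3(BJ)/def2-SVP in the gas phase raises the barrier, counted from the separated molecules, by 1.4 kcal/mol. Next, going from electronic energy to enthalpy at B3LYP-D3(BJ)/def2-SVP in the gas phase moves the barrier, counted from the separated molecules, by 0.7 kcal/mol, which counts as about the same. With the harmonic entropy included the calculation yields a 35.3 kcal/mol barrier in free energy (harmonic, 1 atm) above the separated molecules at ωB97M-V/def2-TZVP//B3LYP-D3(BJ)/def2-SVP in the gas phase. In the treatment of low modes after Grimme each vibration's entropy lies between that of a harmonic oscillator and that of a free rotor, closer to the rotor the softer the vibration is, while zero-point energy and enthalpy stay harmonic. This treatment leads to a 36.0 kcal/mol barrier in free energy (low modes after Grimme, 1 atm) above the separated molecules at ωB97M-V/def2-TZVP//B3LYP-D3(BJ)/def2-SVP in the gas phase. The change of standard state leaves a 34.1 kcal/mol barrier in free energy (low modes after Grimme, 1 M) above the separated molecules at ωB97M-V/def2-TZVP//B3LYP-D3(BJ)/def2-SVP in the gas phase.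

What remains is the question from where the climb is reckoned. For the same saddle point the calculation also has a 27.9 kcal/mol barrier in electronic energy above the complex of the two partners at ωB97M-V/def2-TZVP//B3LYP-D3(BJ)/def2-SVP in the gas phase.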